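The reactant `C[Si](C)(C)C[C@H:3]1[CH:9]=[CH:4][C:7]1=O` carries a single substituent, and it stands on C3: a methylene group that leads to a silicon atom with three methyl groups. C3 also holds a hydrogen. Its two ring neighbours are C7, the carbonyl carbon, and C9. C9 is joined by a double bond to C4, and C4 is bonded to C7. The ring of the reactant has four atoms.

Which bonds change when this ring opens? The reaction as drawn is `C[Si](C)(C)C[C@H:3]1[CH:9]=[CH:4][C:7]1=O>>C[Si](C)(C)C/[CH:3]=[CH:9]/[CH:4]=[C:7]=O`. C7-C3 breaks. C7-C4 rises to a double bond, C4-C9 drops to a single bond, and C9-C3 rises to a double bond. C7 ends with two double bonds, one to oxygen and one to C4, and the silicon-bearing group stays on C3.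

Is there one way to draw that opening? There are two, and the second is `C[Si](C)(C)C[C@@H:3]1[CH:9]=[CH:4][C:7]1=O>>C[Si](C)(C)C/[CH:3]=[CH:9]\[CH:4]=[C:7]=O`. The reactants in the two drawings are mirror images, but either enantiomer can take either path. The bond changes are those just named. The paths part at the double bond between C3 and C9, which comes out as `C[Si](C)(C)C/C=C/C=C=O` on the E-alkene path and as `C[Si](C)(C)C/C=C\C=C=O` on the Z-alkene path. Two questions are open. Where on each path does the transition state stand, and how high is each barrier?

Start with the position of the transition states. Speaking of how far a bond has changed needs a measure: the bond orders are of Wiberg's kind, in the IAO basis, at B3LYP-D3(BJ)/def2-SVP. On that measure, the transition state is central in both paths.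

Now the heights of the two saddle points. The level is ωB97M-V/def2-TZVP//B3LYP-D3(BJ)/def2-SVP in the gas phase and the energies are given in electronic energy, unless something else is named; a barrier is counted from the reactant at its lowest located minimum. For this ring opening, going from the E-alkene path to the Z-alkene path raises the barrier in electronic energy above the reactant at its lowest located minimum at ωB97M-V/def2-TZVP//B3LYP-D3(BJ)/def2-SVP in the gas phase by 6.8 kcal/mol, from 26.1 kcal/mol to 32.9 kcal/mol. On the fork itself, the E-alkene path is favoured over the Z-alkene path, of the paths computed.

What sets the two transition states apart? The place to look is the bond that breaks. At the two saddle points, the two paths are about the same in the C7-C3 distance and the share of its change in bond order that C7-C3 has made, all at the transition state.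

The ends of the paths come next. Do the two products stand apart in energy? The reaction energy in electronic energy between the reactant and the product, each at its lowest located minimum at ωB97M-V/def2-TZVP//B3LYP-D3(BJ)/def2-SVP in the gas phase on the E-alkene path, -3.8 kcal/mol, and that on the Z-alkene path, -4.2 kcal/mol, are about the same.

One last pair of barriers comes from the method that supplied the geometries. In that pair, the barrier in electronic energy above the reactant at its lowest located minimum at B3LYP-D3(BJ)/def2-SVP in the gas phase on the E-alkene path, 23.0 kcal/mol, is lower than that on the Z-alkene path, 30.5 kcal/mol.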